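In `CC(=O)/[CH:7]=[N+:6](\C)[CH2-:8].CO[C:5](C)=[CH2:1]>>CO[C@:5]1(C)[C@@H:7](C(C)=O)[N:6](C)[CH2:8][CH2:1]1`, C7 of the ylide bears an acetyl group and one hydrogen and stands double-bonded to N6, which bears a methyl group and a formal positive charge, while C8 is a methylene end with a formal negative charge. On the alkene, C5 bears a methoxy group and a methyl group, and C1 is an unsubstituted methylene end. The step drawn here, read from left to right, is a 1,3-dipolar cycloaddition of an azomethine ylide to an alkene. Two bonds form: C7-C5 joins the acetyl-bearing carbon to the methoxy-bearing carbon, and C8-C1 joins the two methylene ends. C5-C1 drops to a single bond. The bond between C7 and N6 is drawn single in the product, and the formal charges on N6 and C8 are gone. The transition state is endo, with the acetyl carbonyl group s-cis to the C7-N6 double bond. Endo and exo go by the alkene's methyl group here, and not by its ether group. The new ring has five members: N6, C7, C5, C1 and C8. In it, C5 and C7 are stereocentres, C1 and C8 are methylene groups, and N6 is a neutral nitrogen. Both barriers start from the separated molecules; B3LYP-D3(BJ)/def2-SVP, gas phase, is the level of geometries, harmonic frequencies and energies alike; in this class two molecules meet at the saddle point. Vibrations keep half a quantum each even at absolute zero: the zero-point energy; its change on the way to the saddle point goes into the barrier. This step has an electronic barrier of 4.1 kcal/mol; with zero-point energy it stands at 5.2 kcal/mol: a correction of +1.1 kcal/mol. +1.5 kcal/mol is the median correction over 170 of the class's steps, and +1.1 kcal/mol to +1.9 kcal/mol holds four in five of them; the step told here lies at the lower end of that range. For a further step of the class: its electronic barrier plus 1.5 kcal/mol, margin 0.4 kcal/mol: enough in at least four of five counted steps. Here: 5.6 kcal/mol by the sum, 5.2 kcal/mol by the calculation: 0.4 kcal/mol apart, inside the margin.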